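The question: how high is the barrier of the step `O[C:1](O)=[CH:7]C/[N:3]=[CH:9]/[CH3:4]>>O[CH:1](O)[CH:7]1C[N:3]1[CH:9]=[CH2:4]`, how long are its forming bonds at the transition state, and where on the path does that transition state stand?

At first sight the forecaster pictured an intramolecular ene-type transfer. The imine side chain was thought to act as the ene component, and the forecaster thought that the double bond between C1 and C7 would act as the enophile.

The structures show what has to change. C1 carries two hydroxyl groups and a double bond to C7. C7 is joined through a methylene carbon to N3, N3 has a double bond to C9, and C9 bears the methyl carbon C4, which holds H4. H4 has to pass from C4 to C1, so C4-H4 breaks and C1-H4 forms. C7-N3 forms as well, and this new bond closes a three-membered ring of C7, the methylene carbon and N3. C4-C9 rises to a double bond, while C9-N3 and C1-C7 each drop to a single bond. The product therefore has a vinyl group on the ring nitrogen and a carbon with two hydroxyl groups on the ring. The six atoms C1, C7, N3, C9, C4 and H4 make up the ring of reacting atoms at the transition state.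

The forecaster reasoned that two things should make this step costly. It argued that closing the three-membered ring would give a product of poor stability, with the conjugation of the enediol lost and nothing comparable gained. It expected the step to be strongly uphill, and it concluded that the transition state should therefore be late. The forecaster argued that the six-atom array would also be distorted around the forming ring, and it thought that the overlap in the transfer would suffer for it. The hydroxyl groups and the nitrogen were expected to offset none of this. The forecaster judged that these two costs should show plainly in the barrier. It expected C1-H4 to be close to formed at the transition state, and it expected C7-N3 to be well advanced but still stretched.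

Now for the energies. Barriers are counted from the minimum at the reactant end of the path; unless something else is named they are given in electronic energy, in the gas phase, at M06-2X/def2-TZVP//B3LYP-D3(BJ)/def2-SVP. For the step as a whole, the calculation arrives at a reaction energy in electronic energy between the minima at the two ends of the path at M06-2X/def2-TZVP//B3LYP-D3(BJ)/def2-SVP in the gas phase that comes to 14.9 kcal/mol. The climb to the saddle point is the central number of the answer. On the geometries optimised at B3LYP-D3(BJ)/def2-SVP, the saddle point's and those of the minima on both sides, the barrier in electronic energy above the minimum at the reactant end of the path in the gas phase comes to 60.6 kcal/mol at B3LYP-D3(BJ)/def2-SVP, 64.4 kcal/mol at ωB97M-V/def2-TZVP and 63.6 kcal/mol at M06-2X/def2-TZVP. The blind forecast of 52.0 kcal/mol for the barrier in electronic energy above the minimum at the reactant end of the path at M06-2X/def2-TZVP//B3LYP-D3(BJ)/def2-SVP in the gas phase was 11.6 kcal/mol too low.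

In the calculation, the path runs in one stage. The bond that takes up H4 comes next, with C1-H4 at 1.40 Å at the transition state and C1-H4 at 1.10 Å at the product end of the path. The blind forecast of 1.32 Å for C1-H4 at the transition state was 0.08 Å too short, which counts as a hit. The bond that closes the ring appears with C7-N3 at 1.97 Å and C7-N3 at 1.44 Å at the product end of the path. The blind forecast of 1.90 Å for C7-N3 at the transition state was 0.07 Å too short, which counts as a hit. The bond that gives up H4 has C4-H4 at 1.10 Å at the reactant end of the path and C4-H4 at 1.45 Å at the transition state.

What remains is the position of the saddle point on the path. By bond order is meant the Wiberg bond order in the IAO basis, by charge the IAO charge, at B3LYP-D3(BJ)/def2-SVP. The three bonds that form and break show a bond order of 0.45 for C1-H4 at the transition state, a bond order of 0.40 for C7-N3 and a bond order of 0.44 for C4-H4. The three bonds that change in order alone stand at a bond order of 1.38 for C4-C9, a bond order of 1.50 for C9-N3 and a bond order of 1.32 for C1-C7. The ring carbon that takes the new nitrogen bond appears as C7 with a charge of -0.24 e at the reactant end of the path and C7 with a charge of -0.12 e at the transition state. The carbon that gives up the hydrogen appears as C4 with a charge of -0.40 e at the reactant end of the path and C4 with a charge of -0.33 e at the transition state. Measured against the two ends of the path, C1-H4 stands at 49% of its change in bond order, C7-N3 stands at 41% of its change in bond order and C4-H4 stands at 54% of its change in bond order. On average the three forming and breaking bonds stand at 48% of their change in bond order. The blind forecast that the transition state would be late does not hold: the saddle point is central.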